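At the reactant end of the path stands `O=[c:4]1[o:5][c:7](-c2ccc(C3CCCC3)cc2)[n:1][s:9]1`, a five-membered ring built from C4, O5, C7, N1 and S9. C4 bears the exocyclic carbonyl oxygen and is bonded to both O5 and S9. C7 bears a phenyl ring with a cyclopentyl group in the para position, and it is bonded to O5 and N1. N1 closes the ring through S9. The phenyl ring and the cyclopentyl group carry no label and are drawn alike on both sides. The reaction as drawn is `O=[c:4]1[o:5][c:7](-c2ccc(C3CCCC3)cc2)[n:1][s:9]1>>O=[C:4]=[O:5].c1cc([C:7]#[N+:1][S-:9])ccc1C1CCCC1`. The step drawn here, read from left to right, is a loss of carbon dioxide from a 1,3,4-oxathiazol-2-one to a nitrile sulfide.

Two ring bonds break, C7-O5 and S9-C4. These two cuts divide the ring into a fragment of C4 and O5 with the carbonyl oxygen, and a fragment of C7, N1 and S9 with the aryl group. C4-O5 rises to a double bond in the carbon dioxide as drawn. C7-N1, drawn double in the ring, stands as a triple bond in `[S-:9][N+:1]#[C:7]c1ccc(C2CCCC2)cc1`, where N1 carries a formal positive charge and S9 a formal negative one. In the products, C4 holds only its two oxygen atoms, and S9 is the terminal atom of a chain that runs from the phenyl ring through C7 and N1.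

The drawing fixes these changes and leaves open their timing and the energy they cost; for those the computed path has to speak. In what comes, by bond order is meant the Wiberg bond order in the IAO basis, by charge the IAO charge. Throughout, barriers are counted from the minimum at the reactant end of the path; unless something else is named they are given in electronic energy, in the gas phase, at B3LYP-D3(BJ)/def2-SVP.

Where does the transition state lie? The transition state comes at 48% of the stretch of the path in which the bonds change; judged by how far the bond changes have come, the transition state is late. Attention turns to C7-O5 and S9-C4: 49% into the stretch of the path in which the bonds change, the electronic energy at B3LYP-D3(BJ)/def2-SVP in the gas phase stands at 33.4 kcal/mol above the minimum at the reactant end of the path; C7-O5 is 2.07 Å long (bond order 0.25), S9-C4 is 2.20 Å long (0.51). Which of the two has come further there? C7-O5 is further along than S9-C4 at the transition state. In the calculation the step has a 33.4 kcal/mol barrier in electronic energy above the minimum at the reactant end of the path at B3LYP-D3(BJ)/def2-SVP in the gas phase. Beside it stands a 40.9 kcal/mol barrier in electronic energy above the minimum at the reactant end of the path at ωB97M-V/def2-TZVP//B3LYP-D3(BJ)/def2-SVP in the gas phase.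

The path runs in one stage. Do the two ring bonds break together or one after the other? Along the path S9-C4 lags behind C7-O5. For the two bonds separately, C7-O5 reaches half of its change at 32% of the stretch of the path in which the bonds change, and S9-C4 reaches half of its change at 48% of that stretch.

Next, attention returns to C7-O5 and S9-C4: 98% into the stretch of the path in which the bonds change, the electronic energy at B3LYP-D3(BJ)/def2-SVP in the gas phase stands at 19.0 kcal/mol above the minimum at the reactant end of the path; C7-O5 is 2.49 Å long (bond order 0.02), S9-C4 is 2.70 Å long (0.11). The point at 98% of that stretch is not the path's end: its energy stands 10.6 kcal/mol above the minimum at the product end of the path. The step has a reaction energy in electronic energy between the minima at the two ends of the path at B3LYP-D3(BJ)/def2-SVP in the gas phase that comes to 8.4 kcal/mol.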